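`C/[N:8]=[CH:4]\[CH:3](O)O.[CH:7]#[CH:9]`

Take the ring of six atoms that the reacting atoms form at the transition state: H3, C3, C4, N8, C9 and C7. You can find each of them in the labelled reaction, `C/[N:8]=[CH:4]\[CH:3](O)O.[CH:7]#[CH:9]>>C[N:8]([CH:9]=[CH2:7])[CH:4]=[C:3](O)O`. Go round the ring and you meet every bond that matters here: C3 to H3, H3 to C7, C7 to C9, C9 to N8, N8 to C4, and C4 back to C3.

Now read the structures, starting with the two molecules on the left of the arrow. In `C/[N:8]=[CH:4]\[CH:3](O)O`, N8 carries a methyl group and is double-bonded to C4. C4 is joined to C3, and C3 carries two hydroxyl groups and the hydrogen H3. The other molecule, `[CH:7]#[CH:9]`, is just a triple bond between C7 and C9, with one hydrogen on each carbon.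

Next, look at the right of the arrow. In `C[N:8]([CH:9]=[CH2:7])[CH:4]=[C:3](O)O`, N8 carries three carbons: the methyl group, C4 and C9. The former H3 sits on C7, and C3 keeps both hydroxyl groups. So you can see that two bonds form, C7-H3 and N8-C9, and that one breaks, C3-H3. C3-C4 rises to a double bond, and N8-C4 drops to a single bond. C9-C7 is drawn triple on the left and double on the right. The path has a single stage.

You need two conventions for the walk along that path. Energies are given in electronic energy at B3LYP-D3(BJ)/def2-SVP in the gas phase, unless something else is named, and a barrier is counted from the complex of the two partners. Also, by bond order is meant the Wiberg bond order in the IAO basis, by charge the IAO charge.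

Watch H3, which lies between C3 and C7, and watch the pair N8 and C9. At 1% of the stretch of the path in which the bonds change the electronic energy at B3LYP-D3(BJ)/def2-SVP in the gas phase is 17.7 kcal/mol above the complex of the two partners, with C7-H3 at 1.90 Å (bond order 0.05), N8-C9 at 2.58 Å (0.03), C3-H3 at 1.11 Å (0.84).

Stay with the same three bonds, C7-H3, N8-C9 and C3-H3. Where does the transition state lie? The transition state comes at 36% of the stretch of the path in which the bonds change. Look again at H3 between C3 and C7: at 36% of the stretch of the path in which the bonds change the electronic energy at B3LYP-D3(BJ)/def2-SVP in the gas phase is 35.6 kcal/mol above the complex of the two partners, with C7-H3 at 1.41 Å (bond order 0.42), N8-C9 at 2.28 Å (0.27), C3-H3 at 1.39 Å (0.44).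

At 36% of that stretch the path is not yet at its end: the energy there lies 88.5 kcal/mol above the minimum at the product end of the path. For the whole step, the calculation gives a reaction energy of -52.9 kcal/mol in electronic energy between the minima at the two ends of the path at B3LYP-D3(BJ)/def2-SVP in the gas phase.

How high is the barrier, then? The climb comes out as a barrier in electronic energy above the complex of the two partners at B3LYP-D3(BJ)/def2-SVP in the gas phase that comes to 35.6 kcal/mol. Right beside it stands a barrier in electronic energy above the complex of the two partners at ωB97M-V/def2-TZVP//B3LYP-D3(BJ)/def2-SVP in the gas phase that comes to 44.5 kcal/mol.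

And how far have the bond changes come at that saddle point? Judged by how far the bond changes have come, the transition state is early.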